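`CC(=O)[C:1](C)=[N+:3]=[N-:5].[CH:9]#[CH:2]`

Hang a different group on C1 of a diazo compound, let acetylene add, and ask: what else changes from member to member along with the barrier?

All five members run one reaction, written out here for the acetyl member: `CC(=O)[C:1](C)=[N+:3]=[N-:5].[CH:9]#[CH:2]>>CC(=O)[C@@:1]1(C)[N:3]=[N:5][CH:2]=[CH:9]1`. The chain C1, N3, N5 carries a formal plus on N3 and a formal minus on N5. It meets the two carbons of acetylene, `[CH:9]#[CH:2]`, and in that bare molecule C9 and C2 each hold one hydrogen. Two new bonds form, C1-C9 and N5-C2, and at the transition state the reacting atoms make a ring of five atoms. As drawn, C1-N3 drops to a single bond and the triple bond C9-C2 drops to a double bond. N3 takes no new partner and stays between C1 and N5. The product is a neutral ring, and C1 ends up with four single bonds.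

What varies sits directly on C1, a reacting atom. Every member has a methyl group there, and the second group is the one that changes: acetyl in `CC(=O)[C:1](C)=[N+:3]=[N-:5]`, cyano in `C[C:1](C#N)=[N+:3]=[N-:5]`, methoxycarbonyl in `COC(=O)[C:1](C)=[N+:3]=[N-:5]`, ethyl in `CC[C:1](C)=[N+:3]=[N-:5]` and phenyl in `C[C:1](=[N+:3]=[N-:5])c1ccccc1`. In all five, C1 is bonded to a carbon of that group, so sorting by that carbon is easy. In the acetyl and methoxycarbonyl members it is double-bonded to an oxygen, and these two differ on its other side, a methyl group in one and a methoxy group in the other. In the cyano member it is triple-bonded to a nitrogen. In the phenyl member it belongs to a six-membered ring, and in the ethyl member it is a saturated carbon holding a methyl end.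

How high is each barrier, and do the members of one set stand side by side? For everything below, barriers are counted from the separated molecules; unless something else is named they are given in electronic energy, in the gas phase, at ωB97M-V/def2-TZVP//B3LYP-D3(BJ)/def2-SVP. Across the series the climb runs, in rising order of the barrier in electronic energy above the separated molecules at ωB97M-V/def2-TZVP//B3LYP-D3(BJ)/def2-SVP in the gas phase: the ethyl member, 11.7 kcal/mol; the phenyl member, 14.5 kcal/mol; the acetyl member, 16.0 kcal/mol, and the cyano member, 16.2 kcal/mol, and the methoxycarbonyl member, 16.8 kcal/mol, about the same. That leaves a range of 5.1 kcal/mol between the lowest and the highest value of the barrier in electronic energy above the separated molecules at ωB97M-V/def2-TZVP//B3LYP-D3(BJ)/def2-SVP in the gas phase in the series.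

Now the energy of the whole reaction, from the separate molecules to the ring. The computed values run, in rising order of the reaction energy in electronic energy between the separate, relaxed molecules of the two sides at ωB97M-V/def2-TZVP//B3LYP-D3(BJ)/def2-SVP in the gas phase: the ethyl member, -59.9 kcal/mol; the phenyl member, -53.5 kcal/mol, and the cyano member, -52.7 kcal/mol, about the same; the acetyl member, -50.1 kcal/mol, and the methoxycarbonyl member, -49.3 kcal/mol, about the same. Does the reaction energy go along with the barrier here?

Among the five members, in every pair that differs in both, the lower barrier in electronic energy above the separated molecules at ωB97M-V/def2-TZVP//B3LYP-D3(BJ)/def2-SVP in the gas phase goes with the lower reaction energy between the separate, relaxed molecules of the two sides; in one further pair the barrier differs though the reaction energy does not.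

Now the transition states themselves. Here by bond order is meant the Wiberg bond order in the IAO basis, by charge the IAO charge, at B3LYP-D3(BJ)/def2-SVP. C1 carries the varied group, and the calculation ranks the members, in rising order of the charge on C1 at the transition state: the methoxycarbonyl member, -0.01 e, and the acetyl member, 0.00 e, and the cyano member, 0.00 e, about the same; the ethyl member, 0.03 e, and the phenyl member, 0.04 e, about the same. Does the charge on C1 at the transition state go along with the barrier?

Among the five members, in every pair that differs in both, the lower barrier in electronic energy above the separated molecules at ωB97M-V/def2-TZVP//B3LYP-D3(BJ)/def2-SVP in the gas phase goes with the more positive charge on C1 at the transition state; in one further pair the barrier differs though that charge does not.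

N5 is the other atom that takes a new bond. For the three groups with a multiple bond on the carbon next to C1, the calculation has N5 with a charge of -0.08 e at the transition state of the acetyl member, N5 with a charge of -0.05 e at the transition state of the cyano member and N5 with a charge of -0.06 e at the transition state of the methoxycarbonyl member. The remaining two members show N5 with a charge of -0.11 e at the transition state of the ethyl member and N5 with a charge of -0.09 e at the transition state of the phenyl member. Does the charge on N5 at the transition state go along with the barrier?

Among the five members, in every pair that differs in both, the lower barrier in electronic energy above the separated molecules at ωB97M-V/def2-TZVP//B3LYP-D3(BJ)/def2-SVP in the gas phase goes with the more negative charge on N5 at the transition state; in two further pairs the barrier differs though that charge does not.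

Next come the two new bonds. How far has each one come at the saddle point? Taking the ethyl member, C1-C9 stands at 29% of its change in bond order at the transition state of the ethyl member, and N5-C2 stands at 21% of its change in bond order. Turning to the methoxycarbonyl member, C1-C9 stands at 31% of its change in bond order at the transition state of the methoxycarbonyl member, and N5-C2 stands at 26% of its change in bond order. For the position on the path, the transition state is early in all five members.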